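How high is the barrier of this step, when the same saddle point can be quoted as several different numbers?

Start from the drawing: `COC(=O)[C:3](C)=[N+:5]=[N-:7].c1cncc(C[C:1]#[CH:2])c1>>COC(=O)[C@@:3]1(C)[N:5]=[N:7][CH:2]=[C:1]1Cc1cccnc1`. The diazo carbon C3 carries a methyl group and a methyl ester group. C3 is bonded to N5, and N5 to the terminal N7. In the other partner, C2 is the alkyne end with its hydrogen, and C1 carries a methylene group that leads to a pyridine ring.

As drawn, from left to right, this step is a 1,3-dipolar cycloaddition of a diazo compound to an alkyne.

Two bonds form, C3-C1 and N7-C2, and they close a ring of five atoms.

Let us see what one might guess from this alone. The forecaster reasoned that two new sigma bonds would replace two pi bonds and that the step should run downhill. It expected the ester to lose its conjugation with C3 on ring closure, which would trim the energy released. The quaternary centre at C3 should temper the gain as well. For the climb, an alkyne with only an alkyl substituent would be unactivated, and the ester should weaken the diazo partner as a nucleophilic dipole. The forecaster expected a further cost from bringing the methyl and ester groups on C3 up to the methylene arm on C1. Each of these should push the barrier up.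

For the numbers that come now, energies are given in electronic energy at ωB97M-V/def2-TZVP//B3LYP-D3(BJ)/def2-SVP in the gas phase and a barrier is counted from the separated molecules, unless something else is named. The calculation finds a 16.4 kcal/mol barrier in electronic energy above the separated molecules at ωB97M-V/def2-TZVP//B3LYP-D3(BJ)/def2-SVP in the gas phase. On the height of the climb, the blind forecast of 24.0 kcal/mol for the barrier in electronic energy above the separated molecules at ωB97M-V/def2-TZVP//B3LYP-D3(BJ)/def2-SVP in the gas phase lies 7.6 kcal/mol over the calculated value.

That is the bare electronic figure, so let us go through the other kinds of energy in turn. With zero-point energy included, the step has a 17.7 kcal/mol barrier in electronic energy with zero-point energy above the separated molecules at ωB97M-V/def2-TZVP//B3LYP-D3(BJ)/def2-SVP in the gas phase.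

The enthalpy of activation is the difference in enthalpy between the saddle point and the starting point, the heat that must go in at constant pressure. For this kind of energy the step shows a 17.0 kcal/mol barrier in enthalpy above the separated molecules at ωB97M-V/def2-TZVP//B3LYP-D3(BJ)/def2-SVP in the gas phase. Harmonic free energy brings a 32.1 kcal/mol barrier in free energy (harmonic, 1 atm) above the separated molecules at ωB97M-V/def2-TZVP//B3LYP-D3(BJ)/def2-SVP in the gas phase. Treating the low modes after Grimme gives a 32.6 kcal/mol barrier in free energy (low modes after Grimme, 1 atm) above the separated molecules at ωB97M-V/def2-TZVP//B3LYP-D3(BJ)/def2-SVP in the gas phase. A change of standard state leaves us with a 30.2 kcal/mol barrier in free energy (harmonic, 1 M) above the separated molecules at ωB97M-V/def2-TZVP//B3LYP-D3(BJ)/def2-SVP in the gas phase and a 30.7 kcal/mol barrier in free energy (low modes after Grimme, 1 M) above the separated molecules at ωB97M-V/def2-TZVP//B3LYP-D3(BJ)/def2-SVP in the gas phase.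

All of that counts from the separated molecules. The two partners also form a complex, and from that minimum the step has a 24.3 kcal/mol barrier in electronic energy above the complex of the two partners at ωB97M-V/def2-TZVP//B3LYP-D3(BJ)/def2-SVP in the gas phase. With free energy and the low modes after Grimme, the same zero yields a 25.8 kcal/mol barrier in free energy (low modes after Grimme, 1 atm) above the complex of the two partners at ωB97M-V/def2-TZVP//B3LYP-D3(BJ)/def2-SVP in the gas phase.

Where does the step lead? The ring closure ends in a reaction energy that comes to -44.2 kcal/mol in electronic energy between the minima at the two ends of the path at ωB97M-V/def2-TZVP//B3LYP-D3(BJ)/def2-SVP in the gas phase. The path also shows a reaction energy that comes to -39.9 kcal/mol in electronic energy between the minima at the two ends of the path at B3LYP-D3(BJ)/def2-SVP in the gas phase. The two sides have a reaction energy that comes to -52.1 kcal/mol in electronic energy between the separate, relaxed molecules of the two sides at ωB97M-V/def2-TZVP//B3LYP-D3(BJ)/def2-SVP in the gas phase. The blind forecast of -30.0 kcal/mol for the reaction energy in electronic energy between the separate, relaxed molecules of the two sides at ωB97M-V/def2-TZVP//B3LYP-D3(BJ)/def2-SVP in the gas phase lies 22.1 kcal/mol over the calculated value.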